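What do I read off these two molecules, atom by atom, and what is new in the product?

Start with the groups as drawn: `C/[N:9]=[N+:5](\C)[N-:1]C(=O)C(F)(F)F.COC[C:6]#[CH:7]>>COC[C:6]1=[CH:7][N:9](C)[N:5](C)[N:1]1C(=O)C(F)(F)F`. As drawn, from left to right, this step is a 1,3-dipolar cycloaddition of an azimine to an alkyne.

Take the azimine on the left. It is a chain of three nitrogens, N9, N5 and N1. N9 is one end of the chain: it carries a methyl group and a double bond to N5. N5 is the middle atom, with a methyl group of its own and a formal positive charge. N1 is the other end, with a formal negative charge, and it carries a trifluoroacetyl group, joined through the carbonyl carbon.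

The second molecule is an ether with a terminal alkyne. C7 carries a hydrogen and a triple bond to C6, and C6 carries a methoxymethyl group.

On the product side there is one molecule, a ring of five atoms: three nitrogens and two carbons. N9-C7 is a new bond, and N1-C6 is a new bond. That pairing puts the methyl-bearing N9 beside the hydrogen-bearing C7, and the trifluoroacetyl-bearing N1 beside C6 with its methoxymethyl group. N9-N5 drops to a single bond. C6-C7, a triple bond in the alkyne, is a double bond in the ring. The product as drawn carries no formal charges.

Each reaction energy is taken between the separate, relaxed molecules of the two sides; one set of geometries, optimised at B3LYP-D3(BJ)/def2-SVP, serves both levels; electronic energies in the gas phase are used throughout. The reaction energy of this step is -60.6 kcal/mol at M06-2X/def2-TZVP, -63.3 kcal/mol at ωB97M-V/def2-TZVP: the reaction energy shifts by -2.7 kcal/mol. Over 413 counted steps of this class, the median shift is -2.8 kcal/mol, with eight of ten between -3.7 kcal/mol and -1.8 kcal/mol; this step is among those counted and lies inside that span. With a further step of this class in hand, take 2.8 kcal/mol off the value at M06-2X/def2-TZVP, and the result estimates its reaction energy at ωB97M-V/def2-TZVP, allowing 1.0 kcal/mol, as far as that span reaches from the median; it is the shift's spread that the margin measures: how near either level comes to the true value is another matter. On this step: -60.6 kcal/mol less 2.8 kcal/mol gives -63.4 kcal/mol, against -63.3 kcal/mol at ωB97M-V/def2-TZVP; the difference, 0.1 kcal/mol, is inside the margin.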